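Groups on the reacting atoms first, straight off the drawing: `CC(C)(C)O/[CH:5]=[CH:1]/[CH2:6][N:3]=[N+:4]=[N-:2]>>CC(C)(C)O[C@H:5]([CH:1]=[CH2:6])[N:2]=[N+:4]=[N-:3]`. The step drawn here, read from left to right, is a [3,3]-sigmatropic shift of an allylic azide (Winstein rearrangement). In the reactant, C5 carries a tert-butoxy group through its oxygen, plus one hydrogen, and is double-bonded to C1. C1 carries one hydrogen and C6, and the double bond is drawn trans. C6 is a methylene carbon bearing the azide through N3. The azide chain runs N3, N4, N2, with the formal positive charge on N4 and the formal negative charge on the free terminal atom N2. In the product, the azide is attached to C5 through N2, and N3 is the free terminal atom with the formal negative charge. N2-C5 forms and N3-C6 breaks. C1-C5 drops to a single bond and C6-C1 rises to a double bond, which makes C6 the methylene end of a terminal alkene. C5 now bears oxygen, nitrogen, hydrogen and C1, and it is drawn as a stereocentre with one defined configuration. The barriers told here are electronic energies, all at B3LYP-D3(BJ)/def2-SVP; no structure was relaxed in a solvent model: each such model acts on the gas-phase geometries as they are; every barrier is taken from the reactant at its lowest located minimum. For this step a barrier of 19.9 kcal/mol in the gas phase stands beside one of 18.4 kcal/mol in a conductor-like polarizable continuum model of toluene: a change of -1.5 kcal/mol. In the class as counted, 140 steps, the median shift of the barrier is -0.9 kcal/mol; eight of ten lie between -1.4 kcal/mol and -0.4 kcal/mol; this step, itself counted, lies below that span. If a further step of this class is in question, take 0.9 kcal/mol off the value in the gas phase, and the result estimates that step's barrier in the conductor-like model of toluene, the margin being 0.5 kcal/mol (so far does the span reach from its median); such a margin leaves the continuum model's own error aside; with 0.5 kcal/mol of margin on 0.9 kcal/mol, eight cases of ten share the sign of the shift, while its size runs from -1.4 kcal/mol to -0.4 kcal/mol. Carried out on this step, the rule gives 19.9 kcal/mol less 0.9 kcal/mol, that is 19.0 kcal/mol; in the conductor-like model of toluene the calculation finds 18.4 kcal/mol, a distance of 0.6 kcal/mol, outside the margin; had nothing been taken off, 1.5 kcal/mol would lie between the two.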